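`Fc1cc(F)cc([C@H:6]2[CH:5]=[CH:3][S:4]2)c1`

S4-C6 is the bond that has to break in `Fc1cc(F)cc([C@H:6]2[CH:5]=[CH:3][S:4]2)c1>>Fc1cc(F)cc(/[CH:6]=[CH:5]/[CH:3]=[S:4])c1`. The drawing shows no bond forming between atoms that were apart. The other drawn changes run along the same four atoms. S4-C3 rises to a double bond. C5-C6 rises to a double bond. C3-C5 drops to a single bond.

Left side, for my own reference: the ring holds one sulfur and three carbons, so it is four-membered, and a phenyl ring with two fluorines hangs on its saturated carbon. That carbon is C6, bonded to S4 and C5, while C3 and C5 share the ring's double bond. Right side: the chain runs from the phenyl ring through C6, C5 and C3 and ends at S4, with sulfur as a terminal atom. On the left S4 has single bonds to C3 and C6; on the right it has one double bond, to C3. Each of C3, C5 and C6 carries one hydrogen on both sides.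

The step drawn here, read from left to right, is a four-electron ring opening of a 2H-thiete.

Two things to pin down along the path: where the transition state comes and how much it costs. Conventions for these notes: unless the sentence names something else, read every energy as electronic energy at B3LYP-D3(BJ)/def2-SVP in the gas phase and every barrier as measured from the minimum at the reactant end of the path. Also, the bond orders are of Wiberg's kind, in the IAO basis and the charges are IAO charges.

The bond to look at is S4-C6, the one that breaks. 49% into the stretch of the path in which the bonds change, the electronic energy at B3LYP-D3(BJ)/def2-SVP in the gas phase stands at 15.2 kcal/mol above the minimum at the reactant end of the path; S4-C6 is 2.41 Å long (bond order 0.64).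

Where does the transition state lie? The transition state comes at 58% of the stretch of the path in which the bonds change. And at which point on the stretch is S4-C6 half changed? S4-C6 is half changed at 58% of that stretch. How far has the bond change come at that saddle point, then? Judged by how far the bond change has come at the transition state, 50% (under 40% early, over 60% late), the transition state is central; the per cent of the stretch says where it lies on the way, which is another measure. Along the path the bonds change in one stage.

How high is the climb to the transition state? The calculation gives a 15.7 kcal/mol barrier above the minimum at the reactant end of the path, in electronic energy at B3LYP-D3(BJ)/def2-SVP in the gas phase, with a 23.4 kcal/mol barrier above the minimum at the reactant end of the path, in electronic energy at ωB97M-V/def2-TZVP//B3LYP-D3(BJ)/def2-SVP in the gas phase beside it.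

Then S4-C6 once more, on the product side of the transition state. 76% into the stretch of the path in which the bonds change, the electronic energy at B3LYP-D3(BJ)/def2-SVP in the gas phase stands at 13.6 kcal/mol above the minimum at the reactant end of the path; S4-C6 is 2.61 Å long (bond order 0.31).

Note that the point at 76% of that stretch is not the path's end: its energy stands 25.8 kcal/mol above the minimum at the product end of the path. The step comes out at a reaction energy of -12.2 kcal/mol between the minima at the two ends of the path, in electronic energy at B3LYP-D3(BJ)/def2-SVP in the gas phase. With the geometries unchanged, a better level, ωB97M-V/def2-TZVP, gives this step a reaction energy of -4.2 kcal/mol.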